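Question: how does the barrier of each of two reactions that start from a single molecule and move a hydrogen read in five kinds of energy, from electronic energy to free energy, and what do the two sets of numbers show side by side?

The first reaction is `[H]/N=[C:3](\[O:1][CH3:12])[N:7](C)[C:13](C)=O>>[O:1]=[CH2:12].C[N:7]=[C:3]=N.C[CH:13]=O` and the second reaction is `N[c:8]1[cH:9][cH:16][nH:11][c:6]1O>>N[C@@H:8]1[C-:9]=[CH:16][NH:11][C+:6]1O`.

What goes into the first reaction is one open-chain molecule, `[H]/N=[C:3](\[O:1][CH3:12])[N:7](C)[C:13](C)=O`. Its central carbon C3 has three neighbours: an imine nitrogen that bears a hydrogen and is held by a double bond, the oxygen O1 of a methoxy group, and the nitrogen N7. N7 in turn bears a methyl group and the carbonyl carbon C13 of an acetyl group. C12 is the carbon of the methoxy group, and H12 is one of its three hydrogens. The atoms C3, O1, C12, H12, C13 and N7 are the ones that react, and at the transition state the reacting atoms form a ring of six atoms. Within that ring the hydrogen changes its carbon: C12-H12 breaks and C13-H12 forms. Two bonds between heavy atoms change as well: C3-O1 breaks and N7-C13 breaks. In what remains, C12-O1 rises to a double bond and N7-C3 rises to a double bond. One bond forms and three break. At the end there are three molecules. Formaldehyde, `[O:1]=[CH2:12]`, is built from O1 and C12. In `C[N:7]=[C:3]=N` the carbon C3 holds a double bond to each of two nitrogens, one of them N7 with its methyl group. Acetaldehyde, `C[CH:13]=O`, is the former acetyl group, whose carbon C13 now bears the former H12. All three are drawn free of formal charge. How high is the barrier in each kind of energy?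

The level is ωB97M-V/def2-TZVP on geometries from B3LYP-D3(BJ)/def2-SVP in the gas phase throughout; each barrier is counted from the minimum at the reactant end of the path. Zero-point and thermal terms come from the frequencies at B3LYP-D3(BJ)/def2-SVP, at 298.15 K. For the first reaction, in kcal/mol: 84.2 in electronic energy, 78.3 with zero-point energy, 78.3 as an enthalpy, 79.6 as a free energy (harmonic, 1 atm), 78.7 as a free energy (low modes after Grimme, 1 M).

What goes into the second reaction is again one molecule, `N[c:8]1[cH:9][cH:16][nH:11][c:6]1O`. It is a ring of five atoms, four carbons and one nitrogen. The ring nitrogen N11 bears a hydrogen. On one side of N11 stands C6, which bears a hydroxy group; on the other stands C16, which bears a hydrogen. C8, next to C6, bears an amino group, and C9, between C8 and C16, bears the hydrogen H9. The change is a shift of this hydrogen to the neighbouring ring carbon: C9-H9 breaks and C8-H9 forms. One bond forms and one breaks, and every bond between ring atoms is still there in the product. The product is `N[C@@H:8]1[C-:9]=[CH:16][NH:11][C+:6]1O`. In it C8 has four single bonds, to the amino nitrogen, to the former H9, to C9 and to C6, and it is drawn as a stereocentre. C9 has given up its hydrogen and is drawn with a negative formal charge. C6, still with its hydroxy group, is drawn with a positive formal charge. What does this shift cost in the same five kinds of energy?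

From electronic energy to free energy, the second reaction's barrier in kcal/mol reads 79.3, 76.2 (zero-point energy added), 76.1 (enthalpy), 76.2 (free energy, harmonic, 1 atm), 76.2 (free energy, low modes after Grimme, 1 M).

Now the two side by side. Counted over molecules and hydrogens, the first reaction's one reactant molecule ends as three molecules, the second reaction's stays one; in both a hydrogen is among the atoms whose bonds form or break. The drawings show further points of likeness and of unlikeness. In both reactions the hydrogen leaves one carbon and arrives at another carbon, and both molecules hold nitrogen and oxygen. In the first reaction the two carbons are parted by the chain through O1, C3 and N7; in the second reaction C9 and C8 are direct neighbours. The first reaction starts from an open chain and the second reaction from a ring. The products of the first reaction are drawn uncharged, and the product of the second reaction carries two formal charges. What does the step from electronic energy to zero-point energy do in each? In the calculation, zero-point energy shifts the first reaction's barrier by -5.9 kcal/mol and the second reaction's by -3.1 kcal/mol; 2.8 kcal/mol lies between the two steps, and the lower one is the first reaction's. And the step from enthalpy to free energy? Here from enthalpy to free energy (harmonic, 1 atm) the first reaction's barrier shifts by +1.3 kcal/mol and the second reaction's by +0.1 kcal/mol; 1.2 kcal/mol lies between the two steps, and the higher one is the first reaction's. Where do the two zero-point steps stand among other computed reactions of their kind? For the reaction that falls apart, the first reaction's zero-point step, -5.9 kcal/mol, lies between the first and the last tenth of the 1,588 computed reactions in which one molecule ends as more: median -4.2 kcal/mol, first and last tenth -6.1 kcal/mol and -2.3 kcal/mol. For the ring, among the 5,363 computed reactions in which one molecule stays one the zero-point step has a median of -2.2 kcal/mol and its first and last tenth at -3.9 kcal/mol and -0.9 kcal/mol: the second reaction's, -3.1 kcal/mol, lies between these two tenths. Moving the standard state from 1 atm to 1 M leaves both free-energy barriers as they are: in each reaction one species goes in and one saddle point comes out. What is left of the gap between the two barriers at the end of the series? The computed answer is that in electronic energy the first reaction's barrier is the higher by 4.9 kcal/mol, in free energy (low modes after Grimme, 1 M) by 2.5 kcal/mol: the gap has shrunk by 2.4 kcal/mol. Across pairs of this kind, the zero-point step is the lower for the reaction whose molecule ends as more, as in 73 of 100 pairs of this kind.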